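How far along its path does the saddle point lie when these two ketenes join, and does this step go with its class?

Let us begin with the bonds, on the reaction as drawn, `CC(C)(C)[CH:3]=[C:9]=O.FC(F)(F)C=[C:7]=[O:2]>>CC(C)(C)[C@H:3]1[C:9](=O)[O:2]/[C:7]1=C/C(F)(F)F`: C3-C7 forms, C9-O2 forms, C3-C9 drops to a single bond, and C7-O2 drops to a single bond. The step drawn here, read from left to right, is a [2+2] cycloaddition of two ketenes to a 4-alkylidene beta-lactone (the diketene type).

Now take the two molecules in turn and read off what stands at each of these atoms. The molecule `CC(C)(C)[CH:3]=[C:9]=O` is a ketene whose end carbon, C3, bears a tert-butyl group and one hydrogen. C3 is double-bonded to C9, and C9 is double-bonded to an oxygen atom that carries no label. The molecule `FC(F)(F)C=[C:7]=[O:2]` is also a ketene. Its central carbon, C7, is double-bonded to O2 on one side and, on the other, to an unlabelled carbon that bears one hydrogen and a trifluoromethyl group.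

Next, look at what each molecule offers. The molecule with the tert-butyl group reacts through its C3-C9 double bond, and the molecule with the trifluoromethyl group reacts through its C7-O2 double bond. The other double bond of each ketene stays double as drawn: C9 keeps its unlabelled oxygen, and C7 keeps its unlabelled carbon. The new bond C3-C7 joins the end carbon of one ketene to the central carbon of the other. The new bond C9-O2 joins the central carbon of the tert-butyl ketene to the oxygen of the other molecule.

Follow the atoms round: C3 is joined to C7, C7 to O2, O2 to C9, and C9 back to C3, so a ring closes. The product `CC(C)(C)[C@H:3]1[C:9](=O)[O:2]/[C:7]1=C/C(F)(F)F` has a four-membered ring of these atoms. In that ring C9 is a carbonyl carbon with its oxygen outside the ring, and O2 is the ring oxygen between C9 and C7. C3 is a stereocentre bearing the tert-butyl group and a hydrogen. C7 carries a double bond outside the ring, and the trifluoromethyl group stands on the carbon next to C7, at the far side of that double bond. O2 bears nothing beyond its two ring bonds.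

How far a bond has come means the share that it has made of its change in Wiberg bond order between the path's two ends; energies are electronic, at B3LYP-D3(BJ)/def2-SVP, in the gas phase, counted from the complex of the two partners. This step's barrier is 15.7 kcal/mol and its reaction energy -25.7 kcal/mol. The saddle point has C3-C7 at 1.60 Å (bond order 0.79) and C9-O2 at 2.38 Å (bond order 0.12). On the mean the two forming bonds have come 46% of their way at the saddle point; the 251 steps of its class computed alike show a median of 33%, eight of ten between 26% and 44%: this step lies over the upper end of that span. Cut in two at their median reaction energy, -30.8 kcal/mol, these steps part so: the more downhill half has its saddle points at a median of 28%, the other half at 39%: in this class the bonds have come less far at the saddle points of the more downhill steps; this step is of the less downhill half. Its class beside two others computed alike, in the order of their median reaction energies; each gives that median and the median of how far the bonds have come at the saddle points: 166 steps of the kind an intramolecular Diels-Alder reaction: -36.3 kcal/mol, 35%; this step's own class, 251 steps: -30.8 kcal/mol, 33%; 46 steps of the kind a 1,3-shift of a silyl group from nitrogen to oxygen: +9.2 kcal/mol, 51%. Over the steps of this step's class the bond in C3-C7's place is the further along at the saddle point in 97 of every 100, the one in C9-O2's place in 0; in 3 the two are level or no call can be made; in this step C3-C7 is the further along. Eight of ten or more of the steps of this step's class keep within 11 points of its median; allow for as much on a next step of the class; less far the more downhill that next step is.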